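How high is the barrier for `Cl[C:8]([CH:7]=[CH2:5])=[CH2:6].CC(C)C(=O)[CH:4]=[CH2:2]>>CC(C)C(=O)[C@H:4]1[CH2:6][C:8](Cl)=[CH:7][CH2:5][CH2:2]1`, and what does its transition state look like?

The forecaster's first thought was that the four carbons C5, C7, C8 and C6 would add across C2 and C4 in a single pass. The step drawn here, read from left to right, is a Diels-Alder reaction. Partner A is `[CH2:5]=[CH:7][C:8](=[CH2:6])Cl`, which bears C5, C6, C7 and C8, and partner B is `[CH2:2]=[CH:4]C(=O)C(C)C`, which bears C2 and C4. Reading the drawing, two bonds form, C5-C2 and C6-C4, and the product carries a six-membered ring. C7-C8 rises to a double bond, while C5-C7, C8-C6 and C2-C4 each drop to a single bond. You asked about a height and a look, and both start from what can be seen in these two molecules, so let us follow the reasoning step by step.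

The forecaster reasoned that the acyl group on C4 would pull electron density out of the double bond. It reasoned that C2 would then be the most electron-poor site. The chlorine on C8 was thought to act as a mild inductive acceptor. The forecaster concluded that partner A would not be especially electron-rich and that the reaction would be only modestly polarized. The forecaster expected a barrier shaped by that weak polarization and fixed on one figure for it. The forecaster expected the bond from C5 to the electron-poor C2 to be well advanced. C6-C4 should trail it, with C4 bearing the acyl group. The forecaster reasoned that both bonds would still be long at the transition state and that the pi system of partner A would be only partly reorganized. It concluded that the transition state would be early on the way to the product.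

Now to the calculation. The setting, unless another is named: electronic energy, ωB97M-V/def2-TZVP//B3LYP-D3(BJ)/def2-SVP, the gas phase, with a barrier measured from the separated molecules. The saddle point of this step carries a single imaginary frequency of 439i cm-1, and the path runs in one stage. Its shape is exo, with the ketone's carbonyl group s-cis to the C2-C4 double bond and the reacting atoms in a ring of six.

Take the height of that saddle point next. With the saddle point and the minima on both sides kept as optimised at B3LYP-D3(BJ)/def2-SVP, the barrier in electronic energy above the separated molecules in the gas phase comes to 9.5 kcal/mol at B3LYP-D3(BJ)/def2-SVP, 11.7 kcal/mol at M06-2X/6-31G(d), 13.6 kcal/mol at ωB97X-D/def2-SVP, 16.0 kcal/mol at ωB97X-D/def2-TZVP and 15.9 kcal/mol at ωB97M-V/def2-TZVP. The blind forecast of 21.0 kcal/mol for the barrier in electronic energy above the separated molecules at ωB97M-V/def2-TZVP//B3LYP-D3(BJ)/def2-SVP in the gas phase turned out 5.1 kcal/mol too high. The step as a whole comes with a reaction energy of -47.9 kcal/mol at ωB97M-V/def2-TZVP//B3LYP-D3(BJ)/def2-SVP in the gas phase, in electronic energy, between the separate, relaxed molecules of the two sides.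

You can split the climb into the cost of bending each partner and what the bent partners then gain from each other. The 18.0 kcal/mol of electronic energy to distort partner A, the 8.6 kcal/mol of electronic energy to distort partner B and the electronic interaction energy of -17.1 kcal/mol between them add up to the barrier of 9.5 kcal/mol in electronic energy above the separated molecules at B3LYP-D3(BJ)/def2-SVP in the gas phase. The frontier orbitals of the separate partners are worth a look as well. Here the gap from the HOMO of partner A to the LUMO of partner B at B3LYP-D3(BJ)/def2-SVP, 5.1 eV, is smaller than the gap from the HOMO of partner B to the LUMO of partner A at B3LYP-D3(BJ)/def2-SVP, 5.6 eV.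

Now look at the two new bonds, one at a time. The optimised structure has C5-C2 at 2.10 Å at the transition state. The forecast of 2.15 Å for C5-C2 turned out 0.05 Å too long, which counts as a hit. For the other bond, the same structure has C6-C4 at 2.47 Å. The forecast of 2.45 Å for C6-C4 turned out 0.02 Å too short, which counts as a hit. The path ends with C5-C2 at 1.54 Å at the product end of the path and C6-C4 at 1.54 Å.

How far have the bonds come along? A note on terms: bond orders are Wiberg bond orders in the IAO basis and charges are IAO charges, at B3LYP-D3(BJ)/def2-SVP. C5-C2 stands at 43% of its change in bond order at the transition state, and C6-C4 stands at 26% of its change in bond order. On average the two forming bonds stand at 34% of their change in bond order. The two forming bonds share a synchronicity of 0.77 at the transition state. On partner A the structure carries a bond order of 1.33 for C7-C8 at the transition state, a bond order of 1.47 for C5-C7 and a bond order of 1.55 for C8-C6. On partner B stands a bond order of 1.47 for C2-C4.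

That leaves the question of where on the path this structure lies. The blind forecast that the transition state would be early holds: this is an early transition state.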